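`COC(OC)[CH2:3][CH2:5][N+:9](C)(C)[CH2-:2]`

The drawing of the step places a dimethoxymethyl group on C3 and two methyl groups on N9: `COC(OC)[CH2:3][CH2:5][N+:9](C)(C)[CH2-:2]>>C[N:9](C)[CH3:2].COC(OC)[CH:3]=[CH2:5]`. As drawn, from left to right, this step is an alpha',beta elimination of a free ammonium ylide over five centres, the ylide carbon taking the beta hydrogen, giving an alkene and a tertiary amine. The reactant is one neutral molecule with two formal charges: N9 bears a positive charge, and C2, a methylene carbon bonded to N9, bears a negative one. Besides C2, N9 holds its two methyl groups and C5. C5 is a methylene carbon that links N9 to C3. C3 bears two hydrogens, one of them H3, and is bonded to the acetal carbon, which holds two methoxy groups and one hydrogen. Two bonds break, H3-C3 and C5-N9, and one forms, H3-C2. C3-C5 rises to a double bond. Neither product carries a formal charge. In the amine, N9 holds three methyl groups, one of them made up of C2 and its new partner H3. In the alkene, C5 is the methylene end, and C3 carries one hydrogen and the acetal carbon. No structure was relaxed in a solvent model: each such model acts on the gas-phase geometries as they are; barriers are told in electronic energy, at B3LYP-D3(BJ)/def2-SVP; a barrier is counted from the reactant at its lowest located minimum. For this step the calculation gives a barrier of 4.7 kcal/mol in the gas phase and of 7.5 kcal/mol in a conductor-like polarizable continuum model of toluene: a change of +2.8 kcal/mol. Looking at all 35 counted steps of this class, the median shift of the barrier is +3.4 kcal/mol; eight of ten lie between +2.4 kcal/mol and +4.3 kcal/mol; this step belongs to those counted and lies within that span. If a further step of this class is in question, the class's rule gives that step's barrier in the conductor-like model of toluene as the one in the gas phase plus 3.4 kcal/mol, in most cases within 1.0 kcal/mol, the farthest that the span runs from its median; the margin speaks of the shift alone and leaves open whether the continuum model is right. With this step's own numbers the rule reads 4.7 kcal/mol plus 3.4 kcal/mol, or 8.1 kcal/mol; the barrier computed in the conductor-like model of toluene is 7.5 kcal/mol; the two lie 0.6 kcal/mol apart, inside the margin; with nothing added the gap would be 2.8 kcal/mol.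

How often such an estimate holds was counted on some computed cases of the class; for further cases it may hold less often.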